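The drawing already fixes most of what can be said before any energy is known. In `[O:3]=[CH:9][CH2:7][SiH3:8]` the silyl group, with its three hydrogens on Si8, sits on the methylene carbon C7. C7 is joined to the aldehyde carbon C9, and C9 carries the carbonyl oxygen O3. The reaction as drawn is `[O:3]=[CH:9][CH2:7][SiH3:8]>>[O:3]([CH:9]=[CH2:7])[SiH3:8]`. As drawn, from left to right, this step is a 1,3-shift of a silyl group from carbon to oxygen. Two bonds at silicon are at stake: Si8-O3 forms and Si8-C7 breaks. In the drawn structures C9-O3 drops to a single bond and C7-C9 rises to a double bond. The drawing is silent on the path between its two ends, and that path is the subject of this discussion.

From these structures the forecaster reasoned that silicon would accept a fifth ligand with ease. It expected O3 to begin bonding to Si8 while Si8-C7 was still largely intact, so that the new bond would run ahead of the cleavage. Both changes should pass through one saddle, with no intermediate on the way. The forecaster argued that bringing the oxygen lone pair onto silicon would place the saddle near the middle of the path. It reasoned that the barrier would have to pay for a considerable stretch of the silicon-carbon bond, and that the attraction between silicon and oxygen would offset part of that cost.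

Throughout this discussion, energies are given in electronic energy at B3LYP-D3(BJ)/def2-SVP in the gas phase, unless something else is named, and a barrier is counted from the minimum at the reactant end of the path. The bond orders are of Wiberg's kind, in the IAO basis. The atoms to watch on the climb are Si8, O3 and C7: at 23% of the stretch of the path in which the bonds change the electronic energy at B3LYP-D3(BJ)/def2-SVP in the gas phase is 15.4 kcal/mol above the minimum at the reactant end of the path, with Si8-O3 at 2.24 Å (bond order 0.15), Si8-C7 at 1.99 Å (0.82).

Where does the transition state lie? The transition state comes at 59% of the stretch of the path in which the bonds change. The bonds to Si8 are again the ones to read at that point: at 59% of the stretch of the path in which the bonds change the electronic energy at B3LYP-D3(BJ)/def2-SVP in the gas phase is 33.2 kcal/mol above the minimum at the reactant end of the path, with Si8-O3 at 1.95 Å (bond order 0.44), Si8-C7 at 2.27 Å (0.41).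

The point at 59% of that stretch is not the path's end: its energy stands 40.7 kcal/mol above the minimum at the product end of the path. The step has a reaction energy of -7.5 kcal/mol in electronic energy between the minima at the two ends of the path at B3LYP-D3(BJ)/def2-SVP in the gas phase.

How high is the barrier itself? The climb comes out as a 33.2 kcal/mol barrier in electronic energy above the minimum at the reactant end of the path at B3LYP-D3(BJ)/def2-SVP in the gas phase. Beside it stands a 28.8 kcal/mol barrier in electronic energy above the minimum at the reactant end of the path at ωB97M-V/def2-TZVP//B3LYP-D3(BJ)/def2-SVP in the gas phase. The blind forecast of 34.0 kcal/mol for the barrier in electronic energy above the minimum at the reactant end of the path at B3LYP-D3(BJ)/def2-SVP in the gas phase was 0.8 kcal/mol too high, which counts as a hit. The blind forecast that the transition state would be central holds: judged by how far the bond changes have come, the transition state is central.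

And do Si8-O3 and Si8-C7 change together or one after the other? Si8-O3 reaches half of its change at 55% of the stretch of the path in which the bonds change, and Si8-C7 reaches half of its change at 56% of that stretch. At the transition state, Si8-C7 and Si8-O3 are about equally far along. As to the sequence, the blind forecast that Si8-O3 would change before Si8-C7 along the path stays open: the calculation does not settle it. Regarding the course of the path, the forecast that the path would run in one stage holds: the path has a single stage.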